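Bonds to make and break in `Fc1c(F)c(F)c(S[C:4]([O:5][CH2:7][CH:1]=[CH2:6])=[S:2])c(F)c1F>>Fc1c(F)c(F)c(S[C:4](=[O:5])[S:2][CH2:6][CH:1]=[CH2:7])c(F)c1F`: S2-C6 has to form and O5-C7 has to break. As drawn, from left to right, this step is a concerted [3,3] rearrangement of an O-allylic thiono compound to the S-allylic thiolo compound.

Start with the reactant. C4 carries three atoms: S2 by a double bond, O5 by a single bond, and a second sulfur, unlabelled, which links it to a benzene ring with a fluorine on each of the five remaining ring carbons. O5 bears an allyl chain, three carbons long. C7 is the methylene joined to O5, C1 is the carbon with one hydrogen, and C6 is the terminal methylene, double-bonded to C1. Read along the drawing, S2, C4, O5, C7, C1 and C6 make an open chain of six atoms with S2 at one end and C6 at the other, and the new bond joins those two ends. At the saddle point these six reacting atoms form a ring of six atoms, in the boat shape.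

Four more bonds change as drawn. C4-O5 rises to a double bond and S2-C4 drops to a single bond. On the allyl chain, C7-C1 rises to a double bond and C1-C6 drops to a single bond. New in the product: C4 is a carbonyl carbon bearing two sulfurs, S2 bears the allyl chain through C6, and C7 is now the terminal methylene.

Counted from the reactant at its lowest located minimum: electronic energies, gas phase, geometries from B3LYP-D3(BJ)/def2-SVP throughout. Between M06-2X/def2-TZVP and ωB97M-V/def2-TZVP this step's barrier moves by -1.2 kcal/mol: from 29.4 kcal/mol to 28.2 kcal/mol. In its class, 201 steps computed alike, the same change comes to -1.1 kcal/mol in the median and to between -1.5 kcal/mol and -0.6 kcal/mol in eight of ten: this step lies inside that span. For a next step of this class computed alike: add the class's median to the barrier at M06-2X/def2-TZVP and allow for 0.5 kcal/mol: in eight of ten or more of these steps the sum lay that near the barrier at ωB97M-V/def2-TZVP. 1.2 kcal/mol is this step's miss with nothing added, 0.1 kcal/mol its miss with the median added (29.4 kcal/mol gives 28.3 kcal/mol, against 28.2 kcal/mol at ωB97M-V/def2-TZVP); the second is within the allowance. This step is itself among the 201 steps counted.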